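Bonds to account for in `CC(=O)/[CH:2]=[N+:4](/C)[CH2-:7].N#C/[CH:8]=[CH:5]/C#N>>CC(=O)[C@@H:2]1[N:4](C)[CH2:7][C@H:5](C#N)[C@H:8]1C#N`: C2-C8 and C7-C5 form, and C8-C5 and C2-N4 each drop to a single bond. As drawn, from left to right, this step is a 1,3-dipolar cycloaddition of an azomethine ylide to an alkene. One partner, `[CH2-:7]/[N+:4](C)=[CH:2]\C(C)=O`, has three atoms in a row at its reacting core: C2, N4 and C7. C2 is double-bonded to N4 and carries one hydrogen and an acetyl group, attached through the carbonyl carbon. N4 bears the formal positive charge and a methyl group, and it is singly bonded to C7. C7 is a methylene end with two hydrogens and the formal negative charge. The two formal charges sit on neighbouring atoms, and the molecule as a whole is neutral. The other partner, `N#C/[CH:8]=[CH:5]/C#N`, is a two-carbon alkene: C8 and C5 share the double bond, each carries one hydrogen and one cyano group, and the two cyano groups stand trans across that double bond as drawn. The reacting ends pair up as C2 with C8 and C7 with C5, and each cyano group stays on its own carbon. The product, `CC(=O)[C@H:2]1[C@H:8](C#N)[C@@H:5](C#N)[CH2:7][N:4]1C`, has a new five-membered ring made of C2, N4, C7, C5 and C8. N4 is now a neutral ring nitrogen with its methyl group, C2 bears the acetyl group and a hydrogen, C5 and C8 each bear a cyano group and a hydrogen, and C7 is a ring methylene. C2, C5 and C8 are stereocentres as drawn. Counted from the complex of the two partners: electronic energies, gas phase, geometries from B3LYP-D3(BJ)/def2-SVP throughout. From the separated molecules this step's barrier at M06-2X/def2-TZVP reads -5.1 kcal/mol: the minus sign means that the saddle point lies below them; they first bind to a complex 8.8 kcal/mol below them, and from that complex the barriers here are counted. 3.7 kcal/mol at M06-2X/def2-TZVP, 3.7 kcal/mol at ωB97M-V/def2-TZVP: this step's barrier moves by 0.0 kcal/mol between the two. Eight of ten of the 308 steps of its class computed alike show a move between -0.6 kcal/mol and +0.2 kcal/mol, with a median of -0.3 kcal/mol: this step lies inside that span. A small median move, -0.3 kcal/mol: what counts on a next step of this class computed alike is the allowance, 0.5 kcal/mol around the barrier at M06-2X/def2-TZVP with the median added: it held in eight of ten or more of these steps. This step's own sum, 3.4 kcal/mol, misses its barrier at ωB97M-V/def2-TZVP by 0.3 kcal/mol: within the allowance; with nothing added the two barriers lie 0.0 kcal/mol apart; this step is one of the 308 steps counted.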